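What does this step make and what does it undo, atom by atom, and what can I carry from it to a further step of the same class?

Start with the drawing and with the groups on the reacting atoms: `C/[N:2]=[N+:4](\C)[N-:5]C(=O)C(F)(F)F.N#CC[C:3]#[CH:7]>>C[N:2]1[N:4](C)[N:5](C(=O)C(F)(F)F)[CH:7]=[C:3]1CC#N`. The step drawn here, read from left to right, is a 1,3-dipolar cycloaddition of an azimine to an alkyne.

The azimine is an open chain of three nitrogens. N2, at one end, carries a methyl group and is double-bonded to N4. N4, the middle nitrogen, carries a second methyl group and the formal positive charge. N5, at the other end, is singly bonded to N4, carries the formal negative charge and bears a trifluoroacetyl group, a carbonyl carbon with a trifluoromethyl group on it.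

In the alkyne, C7 is the end carbon of the triple bond and carries one hydrogen. C3, the other carbon of that triple bond, carries a methylene group, and the methylene group carries the cyano group.

The product is a single molecule with a five-membered ring of three nitrogens and two carbons, and its drawing shows no formal charges. Two bonds form. N2-C3 joins the methyl-bearing end nitrogen to the carbon with the methylene group. N5-C7 joins the acylated nitrogen to the carbon with the hydrogen. No bond breaks as drawn. N2-N4 drops to a single bond, and C3-C7, triple in the alkyne, stands as a double bond in the ring.

One set of geometries, optimised at B3LYP-D3(BJ)/def2-SVP, serves both levels; each reaction energy is taken between the separate, relaxed molecules of the two sides; all energies are electronic energies in the gas phase. At M06-2X/def2-TZVP this step's reaction energy is -60.3 kcal/mol; at ωB97M-V/def2-TZVP it is -62.8 kcal/mol; the shift is -2.5 kcal/mol. Within the class, over 413 counted steps, the median shift is -2.8 kcal/mol and eight of ten fall between -3.7 kcal/mol and -1.8 kcal/mol; this step is among those counted and lies inside that span. With a further step of this class in hand, its reaction energy at M06-2X/def2-TZVP less 2.8 kcal/mol stands for the one at ωB97M-V/def2-TZVP, with a margin of 1.0 kcal/mol (how far the span above reaches from its median); such a margin covers the move from one level to the other and says nothing of the error left at the second. Applied to this step, the rule turns -60.3 kcal/mol into -63.1 kcal/mol (less 2.8 kcal/mol), against -62.8 kcal/mol at ωB97M-V/def2-TZVP; the difference, 0.3 kcal/mol, is inside the margin.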